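Put yourself where the forecaster stood. It saw the structures and the bonds that change, and it saw no number of the calculation. Read the drawing with me: `C[N:3]=[N+:4]=[N-:6].CCC[C:2]#[C:1]C>>CCC[c:2]1[n:6][n:4][n:3](C)[c:1]1C`. The step drawn here, read from left to right, is a 1,3-dipolar cycloaddition of an azide to an alkyne. Partner A is `C[N:3]=[N+:4]=[N-:6]`, which bears N3, N4 and N6, and partner B is `C[C:1]#[C:2]CCC`, which bears C1 and C2.

Start with partner A. N3 carries a methyl group, N4 sits in the middle of the chain, and N6 is the terminal nitrogen. In partner B, C1 carries a methyl group, C2 carries a propyl group, and the triple bond runs between them. What has to happen? N3-C1 forms and N6-C2 forms. That closes a ring of five atoms, N3, N4, N6, C2 and C1.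

What can you reason from this drawing alone? The forecaster reasoned that neither partner carried an electron-withdrawing or strongly donating group. The forecaster concluded that the frontier-orbital gap would be wide and the barrier high. The forecaster judged the two alkyl groups on partner B very similar and expected a transition state close to synchronous. The forecaster mistook N6 for the more nucleophilic end, which in an azide is the substituted nitrogen, and expected N6 to bond slightly ahead of N3. The methyl group on N3 was thought to hinder the approach to C1 with its own methyl group. The forecaster expected N6-C2 to come out a bit shorter than N3-C1. Both distances should stay long beside the final ring bonds. The forecaster concluded that the transition state would be central.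

Now open the calculation. What does the path look like? The path has a single stage.

Take the saddle point bond by bond, starting at the substituted nitrogen. The optimised structure has N3-C1 at 2.25 Å at the transition state. The forecast of 2.28 Å for N3-C1 was 0.03 Å too long, which counts as a hit. Move across to the terminal nitrogen, where the calculation places N6-C2 at 2.13 Å. The forecast of 2.18 Å for N6-C2 was 0.05 Å too long, which counts as a hit. For scale, the ring at the product end of the path has N3-C1 at 1.36 Å at the product end of the path and N6-C2 at 1.37 Å.

How far along are these bonds? You need a definition for that: bond orders are Wiberg bond orders in the IAO basis and charges are IAO charges, at B3LYP-D3(BJ)/def2-SVP. The saddle point carries N3-C1 with a bond order of 0.24 at the transition state and N6-C2 with a bond order of 0.31. Inside the partners you find N3-N4 with a bond order of 1.47, N4-N6 with a bond order of 2.07 and C1-C2 with a bond order of 2.47. On average the two forming bonds stand at 21% of their change in bond order. The blind forecast that the transition state would be central does not hold: the saddle point is early.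

How much charge has moved between the partners at that point? Partner B has given up 0.06 e of charge at the transition state, and partner A has taken up 0.06 e of charge at the transition state.

Now for the energies. The setting, unless another is named: electronic energy, ωB97M-V/def2-TZVP//B3LYP-D3(BJ)/def2-SVP, the gas phase, with a barrier measured from the separated molecules. You can split the climb into what distortion costs and what interaction returns. The 19.3 kcal/mol of electronic energy to distort partner A, the 9.3 kcal/mol of electronic energy to distort partner B and the electronic interaction energy of -12.9 kcal/mol between them add up to the barrier of 15.7 kcal/mol in electronic energy above the separated molecules at B3LYP-D3(BJ)/def2-SVP in the gas phase.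

Where does the whole step land? The calculation ends on a reaction energy that comes to -74.6 kcal/mol between the separate, relaxed molecules of the two sides, in electronic energy at ωB97M-V/def2-TZVP//B3LYP-D3(BJ)/def2-SVP in the gas phase.

And how high is the climb to the saddle point? The calculation gives a barrier of 21.5 kcal/mol above the separated molecules, in electronic energy at ωB97M-V/def2-TZVP//B3LYP-D3(BJ)/def2-SVP in the gas phase. The blind forecast of 23.0 kcal/mol for the barrier in electronic energy above the separated molecules at ωB97M-V/def2-TZVP//B3LYP-D3(BJ)/def2-SVP in the gas phase was 1.5 kcal/mol too high, which counts as a hit.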